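I start with the drawing: `CC(=O)O/[CH:6]=[CH:4]\[O:7][CH2:2][C:9]#[CH:8]>>CC(=O)O[C@H:6]([CH:8]=[C:9]=[CH2:2])[CH:4]=[O:7]`. C6 carries an acetoxy group. C6 is double-bonded to C4. C4 carries O7, and O7 leads to the methylene carbon C2. C2 sits next to C9, and C9 is triple-bonded to the terminal carbon C8. One end is a vinyl unit with two oxygens on it. The other end is a propargyl unit.

The step drawn here, read from left to right, is a propargyl Claisen-type [3,3]-sigmatropic rearrangement to an allene.

Now the bonds. C6-C8 forms. O7-C2 breaks. C4-O7 rises to a double bond. C6-C4 drops to a single bond. C2-C9 rises to a double bond. C9-C8 goes from triple to double. The reacting atoms are C6, C4, O7, C2, C9 and C8, and at the transition state they form a ring of six atoms. I commit to that list.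

Next I take the forecaster's view. From the structures one would expect a single pericyclic event. The forecaster reasoned that no intermediate could intervene. It thought the electrons would move around the ring in one stage. The forecaster thought the acetoxy group on C6 would not help the barrier much. It expected the unsubstituted alkyne end to offer little resistance. It reasoned that forming the allene would cost some energy. The forecaster argued that the energy released would pull the transition state toward the reactant side. It judged that pull too weak to make the transition state early, and it concluded that the transition state would be central. The forecaster reasoned that the oxygen lone pairs and the incipient carbonyl would stabilise the separating fragment, so O7-C2 would change before C6-C8.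

I fix my terms now. Barriers are counted from the minimum at the reactant end of the path; unless something else is named they are given in electronic energy, in the gas phase, at B3LYP-D3(BJ)/def2-SVP. By bond order is meant the Wiberg bond order in the IAO basis, by charge the IAO charge.

I look at C6-C8 and O7-C2. 4% into the stretch of the path in which the bonds change, the electronic energy at B3LYP-D3(BJ)/def2-SVP in the gas phase stands at 15.8 kcal/mol above the minimum at the reactant end of the path; C6-C8 is 2.61 Å long (bond order 0.05), O7-C2 is 1.50 Å long (0.86).

How high is the top? The calculation gives a barrier of 30.7 kcal/mol in electronic energy above the minimum at the reactant end of the path at ωB97M-V/def2-TZVP//B3LYP-D3(BJ)/def2-SVP in the gas phase. For the path itself I take a barrier of 27.1 kcal/mol in electronic energy above the minimum at the reactant end of the path at B3LYP-D3(BJ)/def2-SVP in the gas phase. The blind forecast of 29.0 kcal/mol for the barrier in electronic energy above the minimum at the reactant end of the path at B3LYP-D3(BJ)/def2-SVP in the gas phase came out 1.9 kcal/mol too high, which counts as a hit.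

Where does the transition state lie? The transition state comes at 39% of the stretch of the path in which the bonds change. The blind forecast that the transition state would be central does not hold: judged by how far the bond changes have come, the transition state is early.

I take the two drawn bonds in turn. C6-C8 reaches half of its change at 55% of the stretch of the path in which the bonds change. O7-C2 reaches half of its change at 39% of that stretch. On the sequence: the blind forecast that O7-C2 would change before C6-C8 along the path has the numbers leaning in its favour: they put O7-C2 ahead, though not by enough on every measure for a firm call. As for the overall course, the forecast that the path would run in one stage holds: along the path the bonds change in one stage.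

I check C6-C8 and O7-C2 once more. 96% into the stretch of the path in which the bonds change, the electronic energy at B3LYP-D3(BJ)/def2-SVP in the gas phase stands at 3.6 kcal/mol below the minimum at the reactant end of the path; C6-C8 is 1.60 Å long (bond order 0.90), O7-C2 is 2.35 Å long (0.05).

The point at 96% of that stretch is not the path's end: its energy stands 18.9 kcal/mol above the minimum at the product end of the path. The step carries a reaction energy of -22.5 kcal/mol in electronic energy between the minima at the two ends of the path at B3LYP-D3(BJ)/def2-SVP in the gas phase.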